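One bond has to be made and one broken in `COc1ccc[c:8]([O:4]/[C:1](C)=[N:7]/C)c1>>COc1ccc[c:8]([N:7](C)[C:1](C)=[O:4])c1`: C8-N7 forms and C8-O4 breaks. As drawn, from left to right, this step is a Chapman rearrangement.

The reactant is an aryl imidate. Its benzene ring holds two substituents: the oxygen O4 on C8, and a methoxy group on the carbon meta to C8, with one ring carbon between the two. The other four ring carbons carry hydrogen, and that includes both ring neighbours of C8. O4 links C8 to C1. C1 carries a methyl group, a single bond to O4 and a double bond to N7, and it bears no hydrogen. N7 carries a methyl group of its own and has no bond to the ring in the reactant. O4 and N7 are both attached to C1, so the ring carbon C8 changes partner between two neighbours of one carbon. The chain in the middle changes as well: O4-C1 rises to a double bond and C1-N7 drops to a single bond.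

The product is a tertiary amide. What is new in it is the link from the ring to nitrogen and the carbonyl group: N7 now bears C8, C1 and its methyl group, and C1 bears O4 as a carbonyl oxygen. Reactant and product are neutral isomers, and the methoxy group stays meta to C8 on both sides of the arrow.

Counted from the reactant at its lowest located minimum: electronic energies, gas phase, geometries from B3LYP-D3(BJ)/def2-SVP throughout. -0.1 kcal/mol: by so much this step's barrier moves from B3LYP/def2-SVP, 41.5 kcal/mol, to B3LYP-D3(BJ)/def2-SVP, 41.4 kcal/mol. Eight of ten of the 117 steps of its class computed alike show a move between -1.6 kcal/mol and +0.2 kcal/mol, with a median of -0.3 kcal/mol: this step lies inside that span. A small median move, -0.3 kcal/mol: what counts on a next step of this class computed alike is the allowance, 1.3 kcal/mol around the barrier at B3LYP/def2-SVP with the median added: it held in eight of ten or more of these steps. For this step too the sum came within the allowance: 41.2 kcal/mol, 0.2 kcal/mol from its barrier at B3LYP-D3(BJ)/def2-SVP; without the median added the miss is 0.1 kcal/mol; this step is one of the 117 steps counted.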